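`CO[C:9](=[O:7])[CH-:8][N+:2]#[C:6]C[Si](C)(C)C`

Before any energy, what do the structures themselves say? C9 carries a methoxy group and a double bond to O7. Its neighbour C8 bears one hydrogen and the formal negative charge, and it is bonded to N2. N2 bears the formal positive charge and a triple bond to C6, and C6 carries the trimethylsilylmethyl group. The step as drawn is `CO[C:9](=[O:7])[CH-:8][N+:2]#[C:6]C[Si](C)(C)C>>CO[c:9]1[o:7][c:6](C[Si](C)(C)C)[n:2][cH:8]1`. As drawn, from left to right, this step is a ring closure of a C-acyl nitrile ylide to an oxazole.

Which atoms have to meet? O7 and C6, so C6-O7 is the new bond. The product is drawn with a five-membered ring. The methoxy group stays on C9 and the trimethylsilylmethyl group stays on C6. In the drawing, C9-O7 drops to a single bond, N2-C6 drops from a triple to a double bond and C8-C9 gains double-bond character. The formal charges of the reactant are gone in the product.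

A drawing names bonds, and it carries no energy. Three things have to be known. How high is the saddle point at the level where it was located? What do other levels give for that saddle point? And how large is the shift between them?

The saddle point and the minima on both sides were optimised at B3LYP-D3(BJ)/def2-SVP, and every other level here is a single point on those geometries. The level is B3LYP-D3(BJ)/def2-SVP in the gas phase, the energies are given in electronic energy and a barrier is counted from the reactant at its lowest located minimum, unless something else is named. The first height to pin down belongs to the geometry's own level, and here the step has a barrier that comes to 9.6 kcal/mol above the reactant at its lowest located minimum, in electronic energy at B3LYP-D3(BJ)/def2-SVP in the gas phase. Is that number tied to its level? A second level is the first check, and it brings a barrier that comes to 9.0 kcal/mol above the reactant at its lowest located minimum, in electronic energy at M06-2X/6-31G(d)//B3LYP-D3(BJ)/def2-SVP in the gas phase. A third level is the next check, and there the step shows a barrier that comes to 8.9 kcal/mol above the reactant at its lowest located minimum, in electronic energy at ωB97X-D/6-311+G(d,p)//B3LYP-D3(BJ)/def2-SVP in the gas phase.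

A barrier is one number for the step; the other is where the path ends. How does the product stand against the reactant? In the calculation, the geometry's own level brings a reaction energy of -15.3 kcal/mol between the reactant and the product, each at its lowest located minimum, in electronic energy at B3LYP-D3(BJ)/def2-SVP in the gas phase. The second level returns a reaction energy of -24.7 kcal/mol between the reactant and the product, each at its lowest located minimum, in electronic energy at M06-2X/6-31G(d)//B3LYP-D3(BJ)/def2-SVP in the gas phase. The third level returns a reaction energy of -21.1 kcal/mol between the reactant and the product, each at its lowest located minimum, in electronic energy at ωB97X-D/6-311+G(d,p)//B3LYP-D3(BJ)/def2-SVP in the gas phase.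

What does each shift come to against the geometry's own level? The barrier is the number to test, one level at a time, in the order used above. With B3LYP-D3(BJ)/def2-SVP as the reference, M06-2X/6-31G(d)//B3LYP-D3(BJ)/def2-SVP moves the barrier, counted from the reactant at its lowest located minimum, by no more than 0.6 kcal/mol, in electronic energy in the gas phase: the two values count as about the same. The remaining check takes the third level: with B3LYP-D3(BJ)/def2-SVP as the reference, ωB97X-D/6-311+G(d,p)//B3LYP-D3(BJ)/def2-SVP moves the barrier, counted from the reactant at its lowest located minimum, by no more than 0.7 kcal/mol, in electronic energy in the gas phase: the two values count as about the same.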